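`N#[C:3][NH:5][CH:2]=[O:1]`

Notes to self on the cyano shift. Bonds to make and break: C3-O1 forms and N5-C3 breaks. That is the whole skeleton change; the cyano carbon C3 leaves the nitrogen and ends up on the oxygen.

Reading the drawn structures: the reactant `N#[C:3][NH:5][CH:2]=[O:1]` has N5 carrying a hydrogen, the cyano carbon C3 and the formyl carbon C2, and C2 is doubly bonded to O1. The product `[H]/[N:5]=[CH:2]/[O:1][C:3]#N` has C3 attached to O1, and N5 keeps its hydrogen. Along with the shift, N5-C2 rises to a double bond. C2-O1 drops to a single bond. Nothing else in the molecule is touched; the nitrile nitrogen stays on C3 throughout.

Shape of the saddle point: C3 has to be in contact with both N5 and O1, and those two are bridged by C2, so the reacting atoms O1, C2, N5 and C3 form a ring of four atoms at the transition state.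

Questions to carry forward. How high is the climb to that four-atom ring? How does the energy of the product end compare with that of the reactant end? And how does each number differ from level to level?

Convention for these notes: what follows is electronic energy at B3LYP-D3(BJ)/def2-SVP in the gas phase wherever nothing else is named, with each barrier counted from the minimum at the reactant end of the path. The saddle point and the minima on both sides were optimised there; every other level is a single point on those structures.

At the geometry's own level the calculation finds a 60.2 kcal/mol barrier in electronic energy above the minimum at the reactant end of the path at B3LYP-D3(BJ)/def2-SVP in the gas phase. Between the two ends of the path stands a reaction energy of 24.4 kcal/mol in electronic energy between the minima at the two ends of the path at B3LYP-D3(BJ)/def2-SVP in the gas phase.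

Next level, keeping the basis set: the step has a 60.1 kcal/mol barrier in electronic energy above the minimum at the reactant end of the path at B3LYP/def2-SVP//B3LYP-D3(BJ)/def2-SVP in the gas phase. As for the shift, set against B3LYP-D3(BJ)/def2-SVP, B3LYP/def2-SVP//B3LYP-D3(BJ)/def2-SVP moves the barrier, counted from the minimum at the reactant end of the path, by 0.1 kcal/mol, which counts as about the same, both in electronic energy in the gas phase. The two ends are separated by a reaction energy of 24.3 kcal/mol in electronic energy between the minima at the two ends of the path at B3LYP/def2-SVP//B3LYP-D3(BJ)/def2-SVP in the gas phase.

Then the remaining level, where the computed result is a 57.8 kcal/mol barrier in electronic energy above the minimum at the reactant end of the path at ωB97M-V/def2-TZVP//B3LYP-D3(BJ)/def2-SVP in the gas phase. For the two ends it yields a reaction energy of 21.9 kcal/mol in electronic energy between the minima at the two ends of the path at ωB97M-V/def2-TZVP//B3LYP-D3(BJ)/def2-SVP in the gas phase. On the barrier, set against B3LYP-D3(BJ)/def2-SVP, ωB97M-V/def2-TZVP//B3LYP-D3(BJ)/def2-SVP lowers the barrier, counted from the minimum at the reactant end of the path, by 2.4 kcal/mol, both in electronic energy in the gas phase.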